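We start with the drawing on the board: `C=C/[CH:3]=[C:1](OC(F)(F)F)\[CH:7]=[CH:8]/[CH3:4]>>C=C[CH2:3]/[C:1](OC(F)(F)F)=[CH:7]\[CH:8]=[CH2:4]`. C3 carries a vinyl group and a double bond to C1. C1 carries the trifluoromethoxy group and a single bond to C7. C7 is double-bonded to C8, and C8 holds the methyl carbon C4, which bears H4. On the right of the arrow, the former H4 sits on C3 and C4 is a methylene end. So H4-C4 breaks and H4-C3 forms. Along the chain, C1-C3 and C8-C7 each drop to a single bond, while C7-C1 and C4-C8 each rise to a double bond.

The step drawn here, read from left to right, is a [1,5]-sigmatropic hydrogen shift.

The forecaster reasoned that the triene conjugation of the reactant would be interrupted in the product. It reasoned that the product would also trade an internal alkene for a terminal one. Both effects should make the product the less stable isomer, so the step should run uphill. The forecaster reasoned that substitution on the internal carbons would ease the barrier. The oxygen on C1 should help through donation into the pi system. The lost triene conjugation at the transition state should push the other way.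

To go further we need an energy, and unless something else is named, an energy here is an electronic energy at ωB97M-V/def2-TZVP on geometries from B3LYP-D3(BJ)/def2-SVP in the gas phase and a barrier is counted from the reactant at its lowest located minimum. For this step the calculation finds a barrier of 41.1 kcal/mol at ωB97M-V/def2-TZVP//B3LYP-D3(BJ)/def2-SVP in the gas phase, in electronic energy, above the reactant at its lowest located minimum. On the height of the saddle point, the blind forecast of 34.0 kcal/mol for the barrier in electronic energy above the reactant at its lowest located minimum at ωB97M-V/def2-TZVP//B3LYP-D3(BJ)/def2-SVP in the gas phase lies 7.1 kcal/mol under the calculated value.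

From where do we count? The path has a starting point of its own, and from there we read a barrier of 38.4 kcal/mol at ωB97M-V/def2-TZVP//B3LYP-D3(BJ)/def2-SVP in the gas phase, in electronic energy, above the minimum at the reactant end of the path.

Now we keep the geometries and change the method. With the saddle point and the minima on both sides kept as optimised at B3LYP-D3(BJ)/def2-SVP, the barrier in electronic energy above the reactant at its lowest located minimum in the gas phase comes to 39.7 kcal/mol at B3LYP-D3(BJ)/def2-SVP, 42.0 kcal/mol at M06-2X/6-31G(d), 40.4 kcal/mol at ωB97X-D/def2-SVP and 41.1 kcal/mol at ωB97M-V/def2-TZVP. We then take two shifts one at a time, each against the level that made the geometries. With B3LYP-D3(BJ)/def2-SVP as the reference, M06-2X/6-31G(d)//B3LYP-D3(BJ)/def2-SVP gives a barrier, counted from the reactant at its lowest located minimum, that is 2.3 kcal/mol higher, in electronic energy in the gas phase. Then, with B3LYP-D3(BJ)/def2-SVP as the reference, ωB97X-D/def2-SVP//B3LYP-D3(BJ)/def2-SVP moves the barrier, counted from the reactant at its lowest located minimum, by no more than 0.7 kcal/mol, in electronic energy in the gas phase: the two values count as about the same.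

Where does the step lead? It ends with a reaction energy of 2.7 kcal/mol at ωB97M-V/def2-TZVP//B3LYP-D3(BJ)/def2-SVP in the gas phase, in electronic energy, between the reactant and the product, each at its lowest located minimum. The blind forecast of 5.0 kcal/mol for the reaction energy in electronic energy between the reactant and the product, each at its lowest located minimum at ωB97M-V/def2-TZVP//B3LYP-D3(BJ)/def2-SVP in the gas phase lies 2.3 kcal/mol over the calculated value. Next comes a reaction energy of 1.3 kcal/mol at ωB97M-V/def2-TZVP//B3LYP-D3(BJ)/def2-SVP in the gas phase, in electronic energy, between the minima at the two ends of the path. We also have a reaction energy of 2.9 kcal/mol at B3LYP-D3(BJ)/def2-SVP in the gas phase, in electronic energy, between the minima at the two ends of the path.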